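Question: in the step `c1[c:7]c(N(C[CH:6]=[CH2:8])C=O)ccc1/C=C/C(NCc1cc(c(cc1)O)OC)=O>>c1(ccc(O)c(OC)c1)CNC(/C=C/c1c[c:7]2c(cc1)N(C[CH:6][CH2:8]2)C=O)=O`, which bonds change, how long is the forming bond at the transition state, and how high is the barrier?

In the reactant, C7 is the ring carbon that bears the radical. It sits next to the ring carbon that carries the nitrogen, and this nitrogen bears a formyl group and the allyl group. In the allyl group, a methylene links the nitrogen to C6, and C6 is doubly bonded to the terminal carbon C8. Para to the nitrogen stands the unsaturated amide side chain. Two changes must be drawn: C8-C7 forms, and C8-C6 becomes a single bond, which leaves the radical on C6 in the product.

The change drawn is an attack of an aryl radical on an allyl group that makes a six-membered ring.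

The forecaster reasoned that an aryl radical is very reactive and that attack at an unsubstituted terminal carbon should be intrinsically easy. It reasoned that the transition state should be early, and it expected a long forming bond that the ring constraint would compress slightly. The forecaster thought the main cost would come from bending the tether through nitrogen. It judged that the barrier should lie somewhat above that of an intermolecular addition.

The geometry of the forming bond comes next: the computation gives a C8-C7 distance of 2.31 Å at the saddle and C8-C7 at 1.51 Å at the product end of the path. For the alkene bond, the optimised structures give C8-C6 measuring 1.32 Å at the path's start, C8-C6 at 1.35 Å at the saddle and C8-C6 at 1.49 Å at the end of the path. The blind guess of 2.30 Å for C8-C7 in the transition structure turned out 0.01 Å too short.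

The energies remain. Both energies and geometries were produced by OrbMol v2, a neural network potential. For what follows, values are gas-phase electronic energy, measured from the starting minimum. The step has a barrier that comes to 5.0 kcal/mol. The blind forecast of 7.5 kcal/mol for the barrier proved 2.5 kcal/mol too high. Beyond the barrier, the calculation yields a -39.0 kcal/mol reaction energy from one end of the path to the other. A single starting conformer underlies the barrier. The potential aims to copy ωB97M-V/def2-TZVPD.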